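`CC(=O)OC[C:2]1=[C:6](C)[CH2:8][S@:1](=O)[O:5][CH2:4]1>>CC(=O)OC[C:2]([C:6](C)=[CH2:8])=[CH2:4].O=[S:1]=[O:5]`

`COC(=O)[C:2]1=[C:6](C)[CH2:8][S@:1](=O)[O:5][CH2:4]1>>COC(=O)[C:2]([C:6](C)=[CH2:8])=[CH2:4].O=[S:1]=[O:5]`

One class holds both reactions shown: taken from left to right as drawn, either one is a retro-hetero-Diels-Alder loss of sulfur dioxide from a sultine to a diene.

The single change between the two structures is the group on C2: an acetoxymethyl group in the acetoxymethyl member, a methoxycarbonyl group in the methoxycarbonyl member. On the left-hand side each member is one molecule, a six-membered ring of C2, C6, C8, S1, O5 and C4, with a double bond between C6 and C2 and an exocyclic oxygen on S1. On the right-hand side stand two molecules: an open-chain diene and sulfur dioxide, which consists of S1, O5 and the exocyclic oxygen. The bond changes are the same in both members. C8-S1 and C4-O5 break, and the ring is gone with them. C6-C2 drops to a single bond, while C8-C6 and C2-C4 each rise to a double bond, so C8 and C4 are the methylene ends of the diene. O5-S1 rises to a double bond. The changed group stands on C2 on both sides, and C2 is itself an atom whose bonds change: in the diene it is an inner carbon, bonded to C4 and C6. In the acetoxymethyl member a methylene carbon of the group is bonded to C2, with the ester oxygen one atom beyond it; in the methoxycarbonyl member the carbonyl carbon is bonded to C2.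

Two reaction energies within 1.0 kcal/mol of each other are too close to call; otherwise the more negative one is named as the lower; the structures of reactants and products were optimised once, at B3LYP-D3(BJ)/def2-SVP, and both levels use them; only the level changes; the reaction energies stay electronic and in the gas phase; a reaction energy is, for both members, the difference between the separate, relaxed molecules of the two sides, left-hand side subtracted from right-hand side. The reaction energies at B3LYP/def2-SVP are 9.4 kcal/mol (the acetoxymethyl member) and 10.7 kcal/mol (the methoxycarbonyl member); the acetoxymethyl member's reaction energy is the lower of the two, by 1.3 kcal/mol. Taken at B3LYP-D3(BJ)/def2-SVP, the reaction energy is 17.7 kcal/mol in the acetoxymethyl member's case and 16.9 kcal/mol in the methoxycarbonyl member's, 0.8 kcal/mol from each other: no lower member is named. The difference, the methoxycarbonyl member's reaction energy less the acetoxymethyl member's, is itself a reaction energy: that of a formal exchange, the methoxycarbonyl member's reaction run forwards and the acetoxymethyl member's run backwards. Between B3LYP/def2-SVP and B3LYP-D3(BJ)/def2-SVP the shifts in reaction energy are +8.3 kcal/mol for the acetoxymethyl member, +6.2 kcal/mol for the methoxycarbonyl member; the difference was +1.3 kcal/mol and becomes -0.8 kcal/mol: a change of 2.1 kcal/mol. The count for this class covers 306 pairs built from 266 reactions: by size, reaction energies shift by 7.6 kcal/mol in the median and differences change by 0.2 kcal/mol; eight in ten differences change by no more than 0.7 kcal/mol; a lower member is named at B3LYP/def2-SVP in 151 pairs; at B3LYP-D3(BJ)/def2-SVP that member stays lower in 142, gives way in none, and the call is too close in 9; this pair was itself counted for the class. If a further pair from the class is to be judged, take the difference as it stands at B3LYP/def2-SVP and use that value at B3LYP-D3(BJ)/def2-SVP: eight pairs out of ten stay within 0.7 kcal/mol; the ranking is kept in 142 of 151 ranked pairs; one reaction energy alone shifts by 7.6 kcal/mol in the median, at least double the 0.2 kcal/mol of a difference; the accuracy of either level is not what these counts test. The rule, applied to this pair, misses by 2.1 kcal/mol, outside the 0.7 kcal/mol allowed; at B3LYP/def2-SVP the lower reaction energy belongs to the acetoxymethyl member; at B3LYP-D3(BJ)/def2-SVP the call is too close.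

How often such an estimate holds was counted on some computed cases of the class; for further cases it may hold less often.

The def2-SVP basis is too small for the bonds of oxidised sulfur. B3LYP-D3(BJ)/def2-SVP puts the reaction energies too high: on the same geometries ωB97M-V/def2-TZVP gives +9.8 kcal/mol for the acetoxymethyl member and +10.6 kcal/mol for the methoxycarbonyl member.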